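Question: given only the drawn structures of the step `C[CH:4](C)[O:6][CH2:2][NH:3]C=O>>C[CH:4](C)[NH:3]C=O.[O:6]=[CH2:2]`, how high is the barrier, how long are the two partial bonds at C4 at the saddle point, and where does the transition state lie?

The forecaster could see the reactant `C[CH:4](C)[O:6][CH2:2][NH:3]C=O`, the two products `C[CH:4](C)[NH:3]C=O` and `[O:6]=[CH2:2]`, the list of changing bonds, and the method. It could see no energy, no length and no bond order. The drawings themselves say this much. In the reactant, C4 carries two methyl groups and is bonded to O6; O6 is bonded to C2, and C2 to N3, which bears the formyl group. In the products, C4 is bonded to N3, and C2 and O6 make up a molecule of their own. C4-N3 forms, C4-O6 breaks, C2-N3 breaks, and C2-O6 rises to a double bond. The reacting atoms C4, O6, C2 and N3 form a ring of four atoms at the transition state.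

The forecaster reasoned that the alkyl carbon would have to be handed from oxygen to nitrogen on the same side within this small ring. It expected poor orbital overlap for such a front-side displacement, and it expected a very high barrier as a result. The forecaster argued that a secondary carbon could carry cationic character, and it thought that this should take something off the barrier compared with a methyl shift. The forecaster pictured a cation-like isopropyl group between the departing oxygen and the incoming nitrogen, so both partial bonds at C4 should be long. It guessed the forming bond to be the longer of the two. The forecaster judged that the forming bond would be further from its final length than the breaking bond from its initial length. On the strength of both stretched bonds it concluded that the transition state would be central.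

The energies are electronic energies at B3LYP-D3/TZVP in the gas phase, each side as the set optimised it, each molecule on its own: the energies and the saddle point come from the RGD1 data set, which assigned the saddle point to this reaction with a trained classifier and reports no path followed from it at a DFT level. Ours are the bond orders (Wiberg, IAO basis) and the IAO charges, at B3LYP-D3(BJ)/def2-SVP on the set's geometries.

Geometry comes before energy. For the forming bond the optimised saddle point has a C4-N3 distance of 2.27 Å at the transition state; the forecast of 2.35 Å for C4-N3 is 0.08 Å longer than the calculated value and counts as a hit. The breaking bond at the same carbon shows a C4-O6 distance of 2.50 Å. On this second length, the forecast of 2.10 Å for C4-O6 is 0.40 Å shorter than the calculated value. The guess that the forming bond would be the longer of the two does not hold: the breaking C4-O6 bond is the longer. The other breaking bond of the ring is found with a C2-N3 distance of 1.53 Å.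

The bond orders say how much of each change is made at the saddle point: C4-N3 has made 31% of its change in bond order, C4-O6 has made 72% of its change in bond order, and C2-N3 has made 16% of its change in bond order. The three forming and breaking bonds have made 40% of their change in bond order on average. As to where the transition state lies, the blind forecast that the transition state would be central does not hold: this is an early transition state.

Now the energies. For the products the calculation gives a reaction energy of 13.5 kcal/mol. The way back has a reverse barrier of 61.6 kcal/mol above the separate products. In the forward direction the saddle point stands as a 75.0 kcal/mol barrier above the reactant. The blind forecast of 80.0 kcal/mol for the barrier lies 5.0 kcal/mol over the calculated value.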